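Two bonds define the step `CCO/[CH:9]=[CH:6]/[CH2:1][B:8](Cl)Cl>>CCO[C@@H:9]([CH:6]=[CH2:1])[B:8](Cl)Cl`: B8-C9 has to form and B8-C1 has to break. Boron, with its two chlorines, starts on the methylene carbon C1 and ends on C9, the carbon that carries the ethoxy group. The carbon frame answers with a change of its own: C6-C9 drops to a single bond, and C1-C6 rises to a double bond. In the reactant C9 holds the ethoxy group and one hydrogen and is doubly bonded to C6. In the product it holds the ethoxy group, hydrogen, boron and a vinyl group, four different substituents, and is a stereocentre, drawn as one configuration. C1 ends as the terminal methylene of that vinyl group.

The step drawn here, read from left to right, is a 1,3-borotropic shift of an allylboron compound.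

The saddle point of this step and the minima on both sides were optimised at B3LYP-D3(BJ)/def2-SVP in the gas phase. Three further levels enter as single points on those same geometries: M06-2X/6-31G(d), M06-2X/def2-TZVP and PBE0-D3(BJ)/def2-TZVP. The first two of these share one functional and differ in basis set; the last two share a basis set and differ in functional. How high does the saddle point stand above the reactant at each level? How far does the barrier at each single-point level lie from the barrier at the geometry's own level? And what reaction energy does each level assign to the same pair of minima?

Here the level is B3LYP-D3(BJ)/def2-SVP in the gas phase, energies are told in electronic energy and a barrier is measured from the reactant at its lowest located minimum, save where something else is named. Consider the shared functional with its first basis set. With B3LYP-D3(BJ)/def2-SVP as the reference, M06-2X/6-31G(d)//B3LYP-D3(BJ)/def2-SVP gives a barrier, counted from the reactant at its lowest located minimum, that is 5.1 kcal/mol lower, in electronic energy in the gas phase. The second basis set on that functional is next in line. With B3LYP-D3(BJ)/def2-SVP as the reference, M06-2X/def2-TZVP//B3LYP-D3(BJ)/def2-SVP gives a barrier, counted from the reactant at its lowest located minimum, that is 2.9 kcal/mol lower, in electronic energy in the gas phase. A change of functional at that basis set remains. With B3LYP-D3(BJ)/def2-SVP as the reference, PBE0-D3(BJ)/def2-TZVP//B3LYP-D3(BJ)/def2-SVP gives a barrier, counted from the reactant at its lowest located minimum, that is 2.7 kcal/mol lower, in electronic energy in the gas phase.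

Now the barriers themselves, in the same order, with the geometry's own level at the head. The barrier in electronic energy above the reactant at its lowest located minimum in the gas phase, always with the saddle point and the minima on both sides as optimised at B3LYP-D3(BJ)/def2-SVP, comes to 28.6 kcal/mol at B3LYP-D3(BJ)/def2-SVP, 23.5 kcal/mol at M06-2X/6-31G(d), 25.7 kcal/mol at M06-2X/def2-TZVP and 25.9 kcal/mol at PBE0-D3(BJ)/def2-TZVP.

The product end of the path remains. The calculation gives the pair of minima a reaction energy of 9.8 kcal/mol between the reactant and the product, each at its lowest located minimum, in electronic energy at B3LYP-D3(BJ)/def2-SVP in the gas phase. With the first basis set on the shared functional, the same pair carries a reaction energy of 9.4 kcal/mol between the reactant and the product, each at its lowest located minimum, in electronic energy at M06-2X/6-31G(d)//B3LYP-D3(BJ)/def2-SVP in the gas phase. With the second basis set it carries a reaction energy of 9.8 kcal/mol between the reactant and the product, each at its lowest located minimum, in electronic energy at M06-2X/def2-TZVP//B3LYP-D3(BJ)/def2-SVP in the gas phase. The other functional at that basis set assigns a reaction energy of 10.7 kcal/mol between the reactant and the product, each at its lowest located minimum, in electronic energy at PBE0-D3(BJ)/def2-TZVP//B3LYP-D3(BJ)/def2-SVP in the gas phase.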